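In `C[C:4]1=[CH:3][CH2:6][S:7](=O)(=O)[CH2:2][CH:10]=[C:1]1c1ccccn1>>C/[C:4]([CH:3]=[CH2:6])=[C:1](\c1ccccn1)[CH:10]=[CH2:2].O=[S:7]=O`, the bonds to break are C6-S7 and C2-S7, and the double bonds to make are C6-C3, C4-C1 and C10-C2.

As drawn, from left to right, this step is a cheletropic loss of sulfur dioxide from a 2,7-dihydrothiepine 1,1-dioxide to a hexa-1,3,5-triene whose middle double bond is cis along the chain. In the triene that forms, the chain runs cis through the middle double bond, so the two other groups on that bond, one of them a methyl group, stand cis to each other; whether the bond is labelled E or Z depends only on the priority ranks of its groups.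

What is the molecule on the left? The reactant `C[C:4]1=[CH:3][CH2:6][S:7](=O)(=O)[CH2:2][CH:10]=[C:1]1c1ccccn1` is a seven-membered ring of six carbons and one sulfur atom. Its sulfur, S7, carries two oxygens, each by a double bond, and stands between the methylene carbons C6 and C2.

Where are the double bonds of the ring? They are C3-C4 and C1-C10. C3 is bonded to C6 and C10 to C2, and each of these two alkene carbons carries one hydrogen. C4 and C1 are joined to each other by a single bond.

What sits at the two ring carbons that carry no hydrogen? C4 bears a methyl group. C1 bears a pyridine ring, attached through the carbon next to its nitrogen.

What stands on the right? There are two molecules, the open-chain triene `[CH2:6]=[CH:3]/[C:4](C)=[C:1](\[CH:10]=[CH2:2])c1ccccn1` and sulfur dioxide `O=[S:7]=O`. S7 departs with both of its oxygens. C6 and C2 are the two ends of the chain, each a methylene end with no bond to sulfur.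

What becomes of the two double bonds of the ring? C3-C4 drops to a single bond, and C1-C10 drops to a single bond.

The geometries come from B3LYP-D3(BJ)/def2-SVP and stay the same at both levels; electronic energies in the gas phase are used throughout; reaction energies are differences between the separate, relaxed molecules of the two sides.

This step's reaction energy is 18.4 kcal/mol at B3LYP-D3(BJ)/def2-SVP and 25.6 kcal/mol at ωB97M-V/def2-TZVP; that is a shift of +7.2 kcal/mol.

For this class (137 counted steps), the same change of level shifts the reaction energy by +7.2 kcal/mol in the median, by +5.3 kcal/mol to +8.6 kcal/mol in eight of ten; this step, one of those counted, lies inside that span.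

Given a further step of the class, the class's rule gives that step's reaction energy at ωB97M-V/def2-TZVP as the one at B3LYP-D3(BJ)/def2-SVP plus 7.2 kcal/mol, give or take 1.9 kcal/mol (how far that span reaches from its median); the margin tells how well the one level can stand in for the other in this class, not how accurate either is.

On this step 18.4 kcal/mol plus 7.2 kcal/mol gives 25.6 kcal/mol, which is the value computed at ωB97M-V/def2-TZVP to the tenth.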